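`c1ccc([C:8]#[N+:3][CH2-:5])cc1.FC(F)(F)C[C:9]#[CH:7]>>FC(F)(F)C[C:9]1=[CH:7][C:8](c2ccccc2)=[N:3][CH2:5]1`

`c1ccc([C:8]#[N+:3][CH2-:5])cc1.COCC[C:9]#[CH:7]>>COCC[C:9]1=[CH:7][C:8](c2ccccc2)=[N:3][CH2:5]1`

Each of the two reactions drawn here, read from left to right, is a 1,3-dipolar cycloaddition of a nitrile ylide to an alkyne.

The single change between the two structures lies in the alkyne: the trifluoromethyl member has a trifluoromethyl group where the methoxymethyl member has a methoxymethyl group. In both members that group is bonded to a methylene carbon, and this methylene is bonded to the alkyne carbon C9. The changed group therefore stands on no reacting atom but on an atom next to one of the new bonds' ends: the methylene lies between it and C9. The partner is the same molecule in both reactions, a nitrile ylide with a phenyl group on C8, a triple bond from C8 to N3, and a methylene end C5 bonded to N3. N3 carries the formal positive charge and C5 the formal negative charge. Each alkyne is terminal, with its hydrogen on C7. In both reactions two bonds form, C8-C7 and C5-C9, and no bond breaks. C7-C9, a triple bond in the alkyne, is a double bond in the product. The carbon-nitrogen triple bond of the ylide is likewise drawn double there, and the formal charges are gone. Each product is a neutral five-membered ring holding one nitrogen atom. Its ring atoms run N3, C5, C9, C7, C8, with the phenyl group on C8 and the substituted methylene on C9.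

A gap is called only where it is larger than 1.0 kcal/mol; both kinds of energy are computed on one set of geometries, optimised at B3LYP-D3(BJ)/def2-SVP, with the harmonic frequencies from there; every barrier below is computed at B3LYP-D3(BJ)/def2-SVP in the gas phase; both members' barriers are counted from the separated molecules; a free energy here means 298.15 K and an ideal gas at 1 atm for every molecule; the free energy, unlike the electronic energy, counts that two separate molecules give up free motion to reach one saddle point.

For the trifluoromethyl member the barrier in electronic energy is 4.6 kcal/mol, for the methoxymethyl member it is 8.1 kcal/mol; between the two lies a gap of 3.5 kcal/mol, the trifluoromethyl member being the lower.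

The trifluoromethyl member comes to a barrier of 16.7 kcal/mol in free energy, the methoxymethyl member to one of 20.1 kcal/mol; the trifluoromethyl member's is the lower by 3.4 kcal/mol.

From electronic energy to free energy the trifluoromethyl member's barrier moves by +12.1 kcal/mol and the methoxymethyl member's by +12.0 kcal/mol: the gap (the methoxymethyl member's barrier less the trifluoromethyl member's) goes from +3.5 kcal/mol to +3.4 kcal/mol and so moves by 0.1 kcal/mol.

With 136 pairs of 153 reactions of this class counted, 12.6 kcal/mol is the median size of a barrier's move and 0.5 kcal/mol that of a gap's; eight of ten gaps move by 1.1 kcal/mol or less; counted over the 99 pairs whose gap is called in electronic energy: the same order in free energy in 86, the other order in 1, too close to call in 12; this pair is one of those counted.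

For a further pair of this class, the gap in electronic energy carries over to free energy as it is, within 1.1 kcal/mol in eight cases of ten; the barriers themselves move at least twice as far: 12.6 kcal/mol in the median against 0.5 kcal/mol; how true the harmonic treatment is lies outside these numbers.

The gap of this pair moves by 0.1 kcal/mol, which lies within the 1.1 kcal/mol that covers eight cases of ten; the trifluoromethyl member has the lower barrier in electronic energy and in free energy alike: the order holds.

How often such an estimate holds was counted on some computed cases of the class; for further cases it may hold less often.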